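`CC[C:7]1=[C:2](C(F)(F)F)[C@H:5]2CC[C@@H:9]1[C:6]2=[O:1]`

A: A trifluoromethyl group stands on C2 and an ethyl group on C7, and those two carbons share the ring double bond. C5 is bonded to C2, C9 is bonded to C7, and the carbonyl carbon C6 bridges C5 and C9. The reaction as drawn is `CC[C:7]1=[C:2](C(F)(F)F)[C@H:5]2CC[C@@H:9]1[C:6]2=[O:1]>>CC[C:7]1=[CH:9]CC[CH:5]=[C:2]1C(F)(F)F.[C-:6]#[O+:1]`.

B: Which bonds have to change?

A: C5-C6 breaks and C9-C6 breaks. C5-C2 rises to a double bond, C7-C9 rises to a double bond, C6-O1 rises to a triple bond, and C2-C7 drops to a single bond. C6 and O1 leave as carbon monoxide.

B: Then how do you class it?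

A: As drawn, from left to right, this step is a cheletropic loss of carbon monoxide from a cyclic ketone to a diene.

B: Two things are open. How high is the barrier at the level of the geometry, and how far does that number differ from level to level?

A: The saddle point and the minima on both sides were optimised at B3LYP-D3(BJ)/def2-SVP, and every other level is a single point on those geometries. Energies are given in electronic energy at B3LYP-D3(BJ)/def2-SVP in the gas phase, unless something else is named, and a barrier is counted from the reactant at its lowest located minimum. For this saddle point the calculation gives a barrier in electronic energy above the reactant at its lowest located minimum at B3LYP-D3(BJ)/def2-SVP in the gas phase that comes to 34.9 kcal/mol.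

B: And with the dispersion term switched off?

A: Then the saddle point stands at a barrier in electronic energy above the reactant at its lowest located minimum at B3LYP/def2-SVP//B3LYP-D3(BJ)/def2-SVP in the gas phase that comes to 35.8 kcal/mol.

B: What about another basis set?

A: One single point yields a barrier in electronic energy above the reactant at its lowest located minimum at B3LYP-D3(BJ)/6-31G(d)//B3LYP-D3(BJ)/def2-SVP in the gas phase that comes to 33.3 kcal/mol. A second yields a barrier in electronic energy above the reactant at its lowest located minimum at B3LYP-D3(BJ)/def2-TZVP//B3LYP-D3(BJ)/def2-SVP in the gas phase that comes to 32.4 kcal/mol.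

B: And a level with another functional altogether?

A: There the computed value is a barrier in electronic energy above the reactant at its lowest located minimum at ωB97M-V/def2-TZVP//B3LYP-D3(BJ)/def2-SVP in the gas phase that comes to 38.3 kcal/mol.

B: Now the reaction energies, in the same order.

A: The geometry's own level gives an 11.7 kcal/mol reaction energy in electronic energy between the separate, relaxed molecules of the two sides at B3LYP-D3(BJ)/def2-SVP in the gas phase. Next comes a 7.8 kcal/mol reaction energy in electronic energy between the separate, relaxed molecules of the two sides at B3LYP/def2-SVP//B3LYP-D3(BJ)/def2-SVP in the gas phase. The two basis set entries are an 11.4 kcal/mol reaction energy in electronic energy between the separate, relaxed molecules of the two sides at B3LYP-D3(BJ)/6-31G(d)//B3LYP-D3(BJ)/def2-SVP in the gas phase and a 6.2 kcal/mol reaction energy in electronic energy between the separate, relaxed molecules of the two sides at B3LYP-D3(BJ)/def2-TZVP//B3LYP-D3(BJ)/def2-SVP in the gas phase. The last entry is an 8.4 kcal/mol reaction energy in electronic energy between the separate, relaxed molecules of the two sides at ωB97M-V/def2-TZVP//B3LYP-D3(BJ)/def2-SVP in the gas phase.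

B: Back to the barrier. What does the dispersion term do?

A: At B3LYP-D3(BJ)/def2-SVP, in electronic energy, the D3(BJ) dispersion term moves the barrier, counted from the reactant at its lowest located minimum, by 0.9 kcal/mol, which counts as about the same.

B: And the single points, each set against the geometry's own level?

A: Set against B3LYP-D3(BJ)/def2-SVP, B3LYP-D3(BJ)/6-31G(d)//B3LYP-D3(BJ)/def2-SVP lowers the barrier, counted from the reactant at its lowest located minimum, by 1.6 kcal/mol, both in electronic energy in the gas phase. Next, set against B3LYP-D3(BJ)/def2-SVP, B3LYP-D3(BJ)/def2-TZVP//B3LYP-D3(BJ)/def2-SVP lowers the barrier, counted from the reactant at its lowest located minimum, by 2.5 kcal/mol, both in electronic energy in the gas phase.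

B: And the other functional?

A: Set against B3LYP-D3(BJ)/def2-SVP, ωB97M-V/def2-TZVP//B3LYP-D3(BJ)/def2-SVP raises the barrier, counted from the reactant at its lowest located minimum, by 3.3 kcal/mol, both in electronic energy in the gas phase.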